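`C[N:9]=[N+:2]=[N-:5].CC(=O)c1ccc([C:7]#[CH:8])cc1`

Five atoms make up the ring in which the bonds change: N9, N2 and N5 of the azide, and C7 and C8 of the alkyne. The reaction as drawn runs `C[N:9]=[N+:2]=[N-:5].CC(=O)c1ccc([C:7]#[CH:8])cc1>>CC(=O)c1ccc(-[c:7]2[n:9](C)[n:2][n:5][cH:8]2)cc1`. The step drawn here, read from left to right, is a 1,3-dipolar cycloaddition of an azide to an alkyne.

In the azide the three nitrogen atoms stand in a chain: N9 carries the methyl group, N2 is the central atom with a formal positive charge, and N5 is the terminal atom with a formal negative charge. In the alkyne, C7 and C8 are joined by the triple bond. C7 is attached to a benzene ring that carries an acetyl group in the para position, and C8 carries a hydrogen atom. The benzene ring, the acetyl group and the methyl group appear unchanged on both sides of the arrow.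

Two bonds form, N9-C7 and N5-C8. Each joins an end of the nitrogen chain to one of the two alkyne carbons, so the five atoms close into a ring of three nitrogen atoms and two carbon atoms. In that ring N2 is bonded to N9 and to N5, and C7 is bonded to C8. The drawing places the methyl group and the benzene ring on neighbouring ring atoms, N9 and C7. Three things are open: where the transition state lies on the path, how high it stands, and how far the two new bonds have come there.

Throughout, unless something else is named, barriers are counted from the complex of the two partners and given in electronic energy, in the gas phase, at B3LYP-D3(BJ)/def2-SVP. In addition, by bond order is meant the Wiberg bond order in the IAO basis.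

The path can now be followed from the reactant end. The path has a single stage. Where does the transition state lie? In the calculation, 29% of the stretch of the path in which the bonds change lies before the transition state. The pairs to look at are N9 with C7 and N5 with C8. The point at 29% of the stretch of the path in which the bonds change has an electronic energy at B3LYP-D3(BJ)/def2-SVP in the gas phase of 19.2 kcal/mol above the complex of the two partners, with 2.24 Å for N9-C7 (bond order 0.25), 2.12 Å for N5-C8 (0.33).

How high is the barrier? The calculation gives a 19.2 kcal/mol barrier at B3LYP-D3(BJ)/def2-SVP in the gas phase, in electronic energy, above the complex of the two partners. Beside it stands a 23.2 kcal/mol barrier at ωB97M-V/def2-TZVP//B3LYP-D3(BJ)/def2-SVP in the gas phase, in electronic energy, above the complex of the two partners. How far have the two new bonds come at the transition state? The two forming bonds have made 22% of their change in bond order at the transition state, on average: by that measure (under 40% early, over 60% late) it is early; where it lies on the way, in per cent of the stretch, is another measure.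

N9 with C7 and N5 with C8 are the pairs to look at once more. The point at 97% of the stretch of the path in which the bonds change has an electronic energy at B3LYP-D3(BJ)/def2-SVP in the gas phase of 52.5 kcal/mol below the complex of the two partners, with 1.49 Å for N9-C7 (bond order 1.13), 1.39 Å for N5-C8 (1.29). From the point at 97% of that stretch the energy has 15.3 kcal/mol yet to fall to the minimum at the product end of the path. The step has a reaction energy of -67.8 kcal/mol at B3LYP-D3(BJ)/def2-SVP in the gas phase, in electronic energy, between the minima at the two ends of the path.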